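Trust nothing yet, and start at the reactant end of the path, with the drawing itself: `Fc1ccc([C:8]#[N+:1][N-:9][CH:5]=[CH2:6])cc1>>Fc1ccc([C:8]2=[N:1][N:9]=[CH:5][CH2:6]2)cc1`. The step drawn here, read from left to right, is a 1,5-electrocyclisation of an N-vinyl nitrile imine. Read the left side atom by atom. C8 carries the fluorophenyl ring and is joined by a triple bond to N1. N1 bears a formal plus charge, and N9, its neighbour, a formal minus charge. N9 carries the vinyl group: C5 is bound to N9, and C6 is the methylene end. The chain therefore runs C8, N1, N9, C5, C6, and its two ends, C8 and C6, share no bond on the left. The right side holds a five-membered ring. C8-C6 is the new bond that closes it, the one bond that forms; none breaks. C8-N1 is drawn triple on the left and double on the right. N9-C5 rises to a double bond. C5-C6 drops to a single bond. N9-N1 is drawn single on both sides, so the drawing alone gives it no change. The drawing claims that C6 ends up bonded to C8, and a claim is worth what the numbers behind it are worth.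

Energies need their terms: barriers are counted from the minimum at the reactant end of the path; unless something else is named they are given in electronic energy, in the gas phase, at B3LYP-D3(BJ)/def2-SVP. The charges are IAO charges and the bond orders are of Wiberg's kind, in the IAO basis. How far apart are C8 and C6 near the start of the stretch, and how high is the energy there? At 3% of the stretch of the path in which the bonds change the electronic energy at B3LYP-D3(BJ)/def2-SVP in the gas phase is 11.8 kcal/mol above the minimum at the reactant end of the path, with C8-C6 at 2.73 Å (bond order 0.13).

C8 and C6 are the atoms to keep in view. Where, then, does the transition state lie? The transition state lies at 34% of the stretch of the path in which the bonds change. And how high is it? The saddle point carries a 17.0 kcal/mol barrier in electronic energy above the minimum at the reactant end of the path at B3LYP-D3(BJ)/def2-SVP in the gas phase. Beside it stands a 12.7 kcal/mol barrier in electronic energy above the minimum at the reactant end of the path at ωB97M-V/def2-TZVP//B3LYP-D3(BJ)/def2-SVP in the gas phase. How far has the bond change come at that saddle point? Judged by how far the bond change has come at the transition state, 28% (under 40% early, over 60% late), the transition state is early; the per cent of the stretch says where it lies on the way, which is another measure.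

C8-C6 is the bond to press on from here. Where is C8-C6 half changed? C8-C6 is half changed at 51% of the stretch of the path in which the bonds change. Test C8-C6 at the neighbouring point of the path: at 50% of the stretch of the path in which the bonds change the electronic energy at B3LYP-D3(BJ)/def2-SVP in the gas phase is 13.9 kcal/mol above the minimum at the reactant end of the path, with C8-C6 at 2.21 Å (bond order 0.54). The point at 50% of that stretch is not the path's end: its energy stands 52.4 kcal/mol above the minimum at the product end of the path. The calculation finds a -38.5 kcal/mol reaction energy in electronic energy between the minima at the two ends of the path at B3LYP-D3(BJ)/def2-SVP in the gas phase. With the geometries unchanged, a better level, ωB97M-V/def2-TZVP, gives this step a reaction energy of -50.4 kcal/mol.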